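The forecaster thought of one reactant as a four-atom unit and of the other as a two-atom unit. The reaction as drawn is `c1cncc([C:6]([CH:5]=[C:8]=[O:2])=[O:10])c1.C[C:4]#[CH:9]>>C[c:4]1[c:8](=[O:2])[cH:5][c:6](-c2cccnc2)[o:10][cH:9]1`. As drawn, from left to right, this step is a [4+2] cycloaddition of an alpha-oxoketene with an alkyne to a 4H-pyran-4-one. Partner A is `[O:2]=[C:8]=[CH:5][C:6](=[O:10])c1cccnc1`, which bears O2, C5, C6, C8 and O10, and partner B is `[CH:9]#[C:4]C`, which bears C4 and C9. In partner A, O10 is doubly bonded to C6, C6 is singly bonded to C5, C5 is doubly bonded to C8 and C8 is doubly bonded to O2, and C6 also carries the pyridine ring. In partner B, C4 and C9 are joined by a triple bond, and the methyl group sits on C4. O10-C9 and C8-C4 are the new bonds, and they close the open chain into a ring. The drawn product carries a six-membered ring that holds one oxygen atom. C6-C5 rises to a double bond, O10-C6 and C5-C8 each drop to a single bond, and C9-C4 drops to a double bond.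

The forecaster reasoned that C8 would be strongly electrophilic because the ketene unit and the neighbouring carbonyl group should draw density from it. That pull should favor progress at C8-C4. The forecaster argued that the methyl group could stabilize positive character on C4, which would favor progress at O10-C9. The forecaster expected these two influences to roughly cancel. The forecaster expected C8-C4 to be a little longer than O10-C9 at the saddle point, because carbon-carbon contacts should run longer there than forming carbon-oxygen contacts. The forecaster judged partner B a poor cycloaddition component because its triple bond would be short and stiff. It reasoned that partner B would carry no activating group beyond the methyl. It thought that partner A would be very reactive, and it expected that reactivity to lower the barrier. The forecaster concluded that the barrier should come from a balance of these two effects. The forecaster concluded that the ring closure would be under way but incomplete at the saddle point, and that the transition state would be central.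

Now the path itself: the path runs in one stage. What follows is electronic energy at B3LYP-D3(BJ)/def2-SVP in the gas phase wherever nothing else is named, with each barrier counted from the separated molecules. The step as a whole comes with a -62.2 kcal/mol reaction energy in electronic energy between the separate, relaxed molecules of the two sides at B3LYP-D3(BJ)/def2-SVP in the gas phase. The climb to the saddle point splits into the distortion of each partner and their interaction. The electronic distortion energy of partner A at B3LYP-D3(BJ)/def2-SVP in the gas phase, 18.5 kcal/mol, is larger than that of partner B, 11.6 kcal/mol. The 18.5 kcal/mol of electronic energy to distort partner A, the 11.6 kcal/mol of electronic energy to distort partner B and the electronic interaction energy of -13.7 kcal/mol between them add up to the barrier of 16.4 kcal/mol in electronic energy above the separated molecules at B3LYP-D3(BJ)/def2-SVP in the gas phase. The blind forecast of 24.0 kcal/mol for the barrier in electronic energy above the separated molecules at B3LYP-D3(BJ)/def2-SVP in the gas phase came out 7.6 kcal/mol too high.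

Next comes the geometry of the new ring. The optimised structure has an O10-C9 distance of 2.19 Å at the transition state, set against an O10-C9 distance of 1.35 Å at the product end of the path. The blind forecast of 2.05 Å for O10-C9 at the transition state came out 0.14 Å too short, which counts as a hit. The other new bond shows a C8-C4 distance of 2.09 Å, set against a C8-C4 distance of 1.48 Å at the product end of the path. The blind forecast of 2.30 Å for C8-C4 at the transition state came out 0.21 Å too long. The forecast that C8-C4 would be a little longer than O10-C9 at the saddle point does not hold: C8-C4 is the shorter of the two.

How far has the electronic change gone at this point? By bond order is meant the Wiberg bond order in the IAO basis, by charge the IAO charge. On the charge side, partner A has taken up 0.17 e of charge at the transition state, and partner B has given up 0.17 e of charge at the transition state. Within the chain of partner A the saddle point shows C6-C5 with a bond order of 1.23 at the transition state, O10-C6 with a bond order of 1.57 and C5-C8 with a bond order of 1.43. The outer carbonyl group and the alkyne unit show O2-C8 with a bond order of 1.93 and C9-C4 with a bond order of 2.45. For the new bonds, O10-C9 stands at 17% of its change in bond order, and C8-C4 stands at 32% of its change in bond order. C8-C4 is further along than O10-C9 at the transition state, with a synchronicity of 0.69 at the transition state. The two forming bonds have made 25% of their change in bond order on average at the transition state. The blind forecast that the transition state would be central does not hold: the transition state is early. With the geometries unchanged, a better level, ωB97M-V/def2-TZVP, gives this step a barrier of 24.6 kcal/mol and a reaction energy of -55.0 kcal/mol.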